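Bonds to make and break in `O=[N+]([O-])c1ccc(-c2ccc[n:5][c:7]2[N:4]=[N+:2]=[N-:9])cc1>>O=[N+]([O-])c1ccc(-c2ccc[n:5]3[n:9][n:2][n:4][c:7]23)cc1`: N5-N9 forms, the one new bond of the step, and no bond breaks outright. C7-N4 and N2-N9 stay in place from one side to the other: the same atoms are joined in the drawn reactant and in the drawn product. Bookkeeping done, and it is short. The step is an isomerisation of one molecule, with the same atoms on both sides.

As drawn, from left to right, this step is an azide-tetrazole ring closure.

Now the structures, slowly, so I can rebuild this later. The reactant is `[N-:9]=[N+:2]=[N:4][c:7]1[n:5]cccc1-c1ccc([N+](=O)[O-])cc1`. Its six-membered ring is a pyridine, and N5 is the ring nitrogen. C7 stands right beside N5 and carries the azide group, a chain of three nitrogens: N4 is bonded to C7, N2 is the central atom of the chain and bears a formal plus charge, and N9 is the terminal atom and bears a formal minus charge. The chain is drawn with double bonds between N4 and N2 and between N2 and N9.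

Next, what stands around the reacting atoms. N5 carries no substituent; its other ring neighbour is an unlabelled carbon bearing hydrogen. The other ring neighbour of C7 is an unlabelled carbon bearing the nitrophenyl group, with the nitro group para to the link between the two aromatic rings. The remaining ring positions of the pyridine all bear hydrogen.

Then the connectivity. N5 and N4 are both bonded to C7, so a bond between N9 and N5 closes a ring. The product is `O=[N+]([O-])c1ccc(-c2ccc[n:5]3[n:9][n:2][n:4][c:7]23)cc1`. It has a five-membered ring fused to the six-membered ring. Going round the new ring, the atoms are N5, N9, N2, N4 and C7, and N5 and C7 are the two atoms shared by both rings. N5 now has three ring bonds, to C7, to its unlabelled carbon neighbour and to N9. The formal charges drawn on N2 and N9 are gone in the product, while the nitro group keeps its own. The nitrophenyl group stays on the same ring carbon, next to C7.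

How far a bond has come means the share that it has made of its change in Wiberg bond order between the path's two ends; energies are electronic, at B3LYP-D3(BJ)/def2-SVP, in the gas phase, counted from the minimum at the reactant end of the path. The barrier comes to 19.5 kcal/mol, the reaction energy to -0.7 kcal/mol. The saddle point in numbers: N5-N9 2.01 Å (bond order 0.42). The forming bond has come 34% of its way at the saddle point; the 382 steps of its class computed alike show a median of 36%, eight of ten between 23% and 39%: this step lies inside that span. Up to a reaction energy of +0.9 kcal/mol, their median, these steps make up the half with the lower reaction energies, with saddle points at a median of 25%; the other half at 38%: in this class the bonds have come less far at the saddle points of the steps with the lower reaction energies; this step is of the half with the lower reaction energies. Its class beside two others computed alike, in the order of their median reaction energies; each gives that median and the median of how far the bonds have come at the saddle points: a 1,3-dipolar cycloaddition of a sulfine (a thiocarbonyl oxide) to an alkyne, 405 steps: -57.5 kcal/mol, 30%; a propargyl Claisen-type [3,3]-sigmatropic rearrangement to an allene, 120 steps: -24.9 kcal/mol, 38%; this step's class, 382 steps: +0.9 kcal/mol, 36%. Within 13 points of the median of this step's class: there lie eight of ten or more of its steps, and so much a next step of the class has to allow for; less far the lower that next step's reaction energy. At the more reliable ωB97M-V/def2-TZVP the median reaction energy for this step's class would be about -5 kcal/mol in place of +0.9 kcal/mol, so over half of the steps counted for it are downhill, not uphill. At ωB97M-V/def2-TZVP the median reaction energy for the 1,3-dipolar cycloaddition of a sulfine to an alkyne would be about -50 kcal/mol in place of -57.5 kcal/mol.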